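Study note on one step, to reread later. The reaction as drawn: `O=C1C(=CC(c2c1c(c(C)n2C)[CH:9]=[O:2])=O)OC.[OH:7][C:5]([C@H]1[N:10]([C:8]2=[CH:4]COCC2)CCC1)=O>>[O-:7][C:5](=O)[C@@H]1CCC/[N+:10]1=[C:8]1/CCOC[C@H:4]1[C@@H:9](c1c2c(n(c1C)C)C(=O)C=C(OC)C2=O)[OH:2]`.

On seeing the structures, the forecaster pictured a concerted process through a compact cyclic arrangement of acid, enamine and carbonyl.

Reading the drawing myself: C9 is the aldehyde carbon on the nitrogen ring of the substrate, and O2 is its oxygen. In the pyranone proline enamine, C4 and C8 share the double bond, C8 bears N10 of the proline ring, and O7 with H7 belongs to the acid group on that ring. C9-C4 and O2-H7 form, and H7-O7 breaks. In the product, C9 carries a hydroxyl group made of O2 and the former H7, C4-C8 has become a single bond, C8 is double-bonded to N10, N10 bears the positive charge, and O7 bears the negative charge.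

The drawing shows an addition of a proline enamine to an aldehyde.

The forecaster expected charge separation to grow between the two sides, with iminium character at N10 and a carboxylate at the acid. It reasoned that in the gas phase only the proton transfer itself could stabilise that separation. H7 would therefore have to move well along at the transition state, neutralising the developing alkoxide. The forecaster expected H7 to sit roughly between O7 and O2.

The forecaster judged that the pyrrole ring would temper the electrophilicity of the aldehyde and that the fused quinone would largely compensate. It thought the enamine a good nucleophile. It also reasoned that charge-separated character would need real bonding to pay for it, so C9-C4 should be fairly advanced at the transition state.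

For the energy, the forecaster reasoned that bringing two molecules together would cost free energy at the standard state. It expected the contact between the acid and the aldehyde to offset much of the intrinsic electronic cost, and it added that electronic part to the cost of association.

Now the calculation.

OrbMol v2 (a neural network potential) gave the coordinates and energies.

Barriers start from the isolated molecules, in gas-phase free energy (Grimme's treatment of low modes, 298 K, 1 atm).

The computation returns a reaction energy of 6.8 kcal/mol between the isolated, relaxed molecules of both sides. The saddle point comes with a 19.1 kcal/mol barrier. The blind guess of 17.0 kcal/mol for the barrier proved 2.1 kcal/mol too low. The path began from a single starting conformer.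

Next, the geometry of the saddle point. Bond orders are Wiberg's, taken from GFN2-xTB. The enamine unit shows C8-C4 with a bond order of 1.28 in the transition structure and N10-C8 with a bond order of 1.41. On the aldehyde and the acid, the same structure shows C9-O2 with a bond order of 1.35 and O7-C5 with a bond order of 1.30.

For the new carbon-carbon bond, the saddle point has C9-C4 with a bond order of 0.45. Its lengths are C9-C4 measuring 1.58 Å at the end of the path and C9-C4 measuring 1.97 Å at the saddle point. The guess of 1.95 Å for C9-C4 came out 0.02 Å too short.

Now the proton, H7. Its two bonds at the saddle point show O2-H7 with a bond order of 0.31 and H7-O7 with a bond order of 0.52. The drawn sides have an H7-O7 separation of 0.98 Å at the reactant end of the path and O2-H7 measuring 0.99 Å at the path's product end. H7-O7 at the transition state, 1.12 Å, is shorter than O2-H7, 1.31 Å. The blind guess of 1.20 Å for O2-H7 at the transition state lay 0.11 Å too short. The potential approximates ωB97M-V/def2-TZVPD. The energy of the saddle point was lowered by three tenths of a kcal/mol, a shift fitted to DFT on related steps.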